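`C[C:7](=O)[C:3](=O)[N:6]=[C:9](N)N`

The ring in which the bonds change has four atoms at the saddle point: C3, N6, C9 and C7, taken round it. Which molecule supplies these atoms, and what does it become? The reaction as drawn is `C[C:7](=O)[C:3](=O)[N:6]=[C:9](N)N>>C[C:7](=O)[C:9](N)(N)[N:6]=[C:3]=O`. A class here gathers steps in which the same bonds change; in this step a carbon-carbon bond forms, a carbon-carbon bond breaks, a carbon-nitrogen single bond becomes a double bond and a carbon-nitrogen double bond becomes a single bond; its fellow members are steps that start from one molecule, from two public data sets, recomputed here. The class takes in which changing bonds share an atom and leaves out all else in a structure; in size the members go up to 10 non-hydrogen atoms.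

What is the reactant? It is an acylguanidine. A methyl group stands on C7, which also carries a doubly bonded oxygen and is joined to C3. C3 carries its own doubly bonded oxygen and is joined to N6, so the two carbonyl carbons are neighbours in the chain. N6 bears no hydrogen and is doubly bonded to C9. C9 bears two amino groups.

Which bonds change between the labelled atoms? C3-C7 breaks, and the new bond C9-C7 forms. C3-N6 rises to a double bond. C9-N6 drops to a single bond.

What is new in the product? It holds an isocyanate group: C3 now bears two double bonds, one to N6 and one to its oxygen. C9 now bears four single bonds, to C7, to N6 and to its two amino groups.

The two barriers told here count from the minimum at the reactant end of the path; in this class one molecule passes through the saddle point; all at B3LYP-D3(BJ)/def2-SVP, geometries and harmonic frequencies too, as an ideal gas at 298.15 K and 1 atm. A free energy of activation holds more than the electronic barrier: the changes in zero-point energy and thermal enthalpy, and the entropy change times minus the temperature. This step's barrier goes from 83.3 kcal/mol in electronic energy to 82.0 kcal/mol in free energy: by -1.3 kcal/mol. 139 of this class's steps give a median correction of -2.2 kcal/mol; their middle four fifths span -4.0 kcal/mol to -0.6 kcal/mol; the step told here lies inside that range. The rule to carry over: electronic barrier less 2.2 kcal/mol gives the barrier in free energy, within 1.8 kcal/mol for at least four in five counted steps. Tried on this step: 83.3 kcal/mol with 2.2 kcal/mol taken off comes to 81.1 kcal/mol; the calculation gives 82.0 kcal/mol: 0.9 kcal/mol off, inside the margin.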